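`C/[CH:6]=[CH:4]\[C:3]#[C:7][NH2:1]`

Let us start at the board with the bonds. One bond has to be made, C6-C3, and as drawn no bond is broken outright. The reactant is `C/[CH:6]=[CH:4]\[C:3]#[C:7][NH2:1]`: a methyl group on C6, a double bond from C6 to C4, a single bond from C4 to C3, a triple bond from C3 to C7, and the amino nitrogen N1 on C7. The product is `C[CH:6]1[C:3]([C-:7]=[NH2+:1])=[CH:4]1`. C6, C4 and C3 are already linked in a chain, so the new bond C6-C3 closes a ring of three carbon atoms.

The remaining lines of the drawing shift around that ring. C4-C6 drops to a single bond. C4-C3 rises to a double bond. C7-C3 drops to a single bond, and that is two steps in the drawing. N1-C7 rises to a double bond. In the product as drawn, N1 carries a formal positive charge and C7 a formal negative one, while C7 now stands outside the ring as a substituent on C3.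

So we have five bonds on the list and a few open questions. Does all this happen in one go, or is there a stop on the way? How long is C6-C3 at the points we look at, and how much of a bond is it there? Where on the path does the transition state lie? And how high is the barrier?

We need two conventions for what we write next to the arrows. For the bonding, the charges are IAO charges and the bond orders are of Wiberg's kind, in the IAO basis. For the heights, energies are given in electronic energy at B3LYP-D3(BJ)/def2-SVP in the gas phase, unless something else is named, and a barrier is counted from the minimum at the reactant end of the path.

On the question of a stop, the calculation gives a plain answer: the path has a single stage.

Now we walk along it from the reactant end and keep our eyes on the two carbon atoms that close the ring. Near the middle of the walk, 51% into the stretch of the path in which the bonds change, the electronic energy at B3LYP-D3(BJ)/def2-SVP in the gas phase stands at 52.0 kcal/mol above the minimum at the reactant end of the path; C6-C3 is 1.95 Å long (bond order 0.36).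

How far along is the ring-closing bond by its own measure? According to the calculation, C6-C3 reaches half of its change at 57% of the stretch of the path in which the bonds change.

Then the top. Where is it? The calculation finds that the transition state lies at 66% of that stretch, and judged by how far the bond changes have come, the transition state is late.

Beyond the top we look at the same pair of atoms again, and at the energy beside them. There, 77% into the stretch of the path in which the bonds change, the electronic energy at B3LYP-D3(BJ)/def2-SVP in the gas phase stands at 53.5 kcal/mol above the minimum at the reactant end of the path; C6-C3 is 1.76 Å long (bond order 0.65).

That leaves the height of the climb, which we write above the arrow. For the path itself the calculation gives a 54.3 kcal/mol barrier in electronic energy above the minimum at the reactant end of the path at B3LYP-D3(BJ)/def2-SVP in the gas phase. With the second method on the same geometries it gives a 56.2 kcal/mol barrier in electronic energy above the minimum at the reactant end of the path at ωB97M-V/def2-TZVP//B3LYP-D3(BJ)/def2-SVP in the gas phase.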